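As drawn, `C=C[CH2:9][Br:7]` carries its bromine on a methylene carbon, C9, which bears two hydrogens and sits next to a vinyl group. The other partner is a bare anion, `[Cl-:8]`. One bond, Cl8-C9, forms and one bond, C9-Br7, breaks, giving `C=CCCl` and `[Br-]`. The vinyl group keeps its connectivity on both sides.

From the structures alone, the forecaster pictured chloride approaching C9 from the side opposite to the bromine. It reasoned that the neighbouring double bond should ease the attack by spreading out the charge that gathers at the saddle point. The forecaster thought the two hydrogens on the carbon would leave the way open, and that bromide should leave readily. It also reasoned that the polar medium would steady the compact free anion more than the spread-out charge at the saddle point, which should push the barrier up again. For the overall energy, the forecaster argued that the new bond to chlorine should be the stronger one, and that the cost of trading the better-steadied chloride for bromide would take back part of that gain.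

How high is the climb? A convention comes before any answer: energies are given in electronic energy at ωB97M-V/def2-TZVP//B3LYP-D3(BJ)/ma-def2-SVP (with p functions on hydrogen) in a conductor-like polarizable continuum model of acetonitrile, unless something else is named, and a barrier is counted from the separated molecules; the geometries were optimised in that medium too. On that footing the calculation finds a 15.0 kcal/mol barrier in electronic energy above the separated molecules at ωB97M-V/def2-TZVP//B3LYP-D3(BJ)/ma-def2-SVP (with p functions on hydrogen) in a conductor-like polarizable continuum model of acetonitrile. The blind forecast of 14.0 kcal/mol for the barrier in electronic energy above the separated molecules at ωB97M-V/def2-TZVP//B3LYP-D3(BJ)/ma-def2-SVP (with p functions on hydrogen) in a conductor-like polarizable continuum model of acetonitrile was 1.0 kcal/mol too low, which counts as a hit. The balance between the two sides comes out as a -6.0 kcal/mol reaction energy in electronic energy between the separate, relaxed molecules of the two sides at ωB97M-V/def2-TZVP//B3LYP-D3(BJ)/ma-def2-SVP (with p functions on hydrogen) in a conductor-like polarizable continuum model of acetonitrile. As to that balance, the blind forecast of -5.0 kcal/mol for the reaction energy in electronic energy between the separate, relaxed molecules of the two sides at ωB97M-V/def2-TZVP//B3LYP-D3(BJ)/ma-def2-SVP (with p functions on hydrogen) in a conductor-like polarizable continuum model of acetonitrile was 1.0 kcal/mol too high, which counts as a hit.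

The same saddle point can be quoted in other kinds of energy. With vibrations at their ground level included, going from electronic energy to electronic energy with zero-point energy at B3LYP-D3(BJ)/ma-def2-SVP (with p functions on hydrogen) in a conductor-like polarizable continuum model of acetonitrile moves the barrier, counted from the separated molecules, by 0.4 kcal/mol, which counts as about the same. The enthalpy of activation is the heat content of the transition state minus that of the starting materials, thermal motion included. For this step, going from electronic energy to enthalpy at B3LYP-D3(BJ)/ma-def2-SVP (with p functions on hydrogen) in a conductor-like polarizable continuum model of acetonitrile moves the barrier, counted from the separated molecules, by 0.6 kcal/mol, which counts as about the same. The free energy is the next stop, and the computed value is a 21.3 kcal/mol barrier in free energy (harmonic, 1 atm) above the separated molecules at ωB97M-V/def2-TZVP//B3LYP-D3(BJ)/ma-def2-SVP (with p functions on hydrogen) in a conductor-like polarizable continuum model of acetonitrile. With the soft vibrations handled differently, the result is a 21.4 kcal/mol barrier in free energy (low modes after Grimme, 1 atm) above the separated molecules at ωB97M-V/def2-TZVP//B3LYP-D3(BJ)/ma-def2-SVP (with p functions on hydrogen) in a conductor-like polarizable continuum model of acetonitrile. Changing the standard state leaves a 19.4 kcal/mol barrier in free energy (harmonic, 1 M) above the separated molecules at ωB97M-V/def2-TZVP//B3LYP-D3(BJ)/ma-def2-SVP (with p functions on hydrogen) in a conductor-like polarizable continuum model of acetonitrile.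

What remains is the starting point of the count. The anion and the bromide can form a complex on the way in, and from there the saddle point stands as a 16.8 kcal/mol barrier in electronic energy above the complex of the two partners at ωB97M-V/def2-TZVP//B3LYP-D3(BJ)/ma-def2-SVP (with p functions on hydrogen) in a conductor-like polarizable continuum model of acetonitrile. In free energy that same count is a 19.2 kcal/mol barrier in free energy (harmonic, 1 atm) above the complex of the two partners at ωB97M-V/def2-TZVP//B3LYP-D3(BJ)/ma-def2-SVP (with p functions on hydrogen) in a conductor-like polarizable continuum model of acetonitrile. At the level of the geometries, the barrier in electronic energy at B3LYP-D3(BJ)/ma-def2-SVP (with p functions on hydrogen) in a conductor-like polarizable continuum model of acetonitrile counted from the complex of the two partners and that counted from the separated molecules lie 0.9 kcal/mol apart, which counts as about the same. Keep basis-set superposition in mind: with a double-zeta basis, partners that sit close use each other's basis functions, so the complex and the saddle point both come out a few kcal/mol too low relative to the separated molecules.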